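Let us put the step on the board: `N#C[C@@H:5]1[C:6](=O)[CH:9]=[C:8]1Oc1ccccc1>>N#C/[CH:5]=[C:8](/Oc1ccccc1)[CH:9]=[C:6]=O`. On the left we have a four-membered ring. C5 carries the cyano group and a hydrogen, and it is bonded to C6, which carries the carbonyl oxygen, and to C8, which carries the phenoxy group. C9 carries a hydrogen, stands between C6 and C8, and is double-bonded to C8.

Now we walk across the arrow. C6-C5 breaks. C8-C5 rises to a double bond. C6-C9 rises to a double bond as well. C9-C8 drops to a single bond. On the right, the cyano group and the phenoxy group stand on the two carbons of the C8-C5 double bond, and C6 has double bonds to C9 and to its oxygen. As drawn, from left to right, this step is an electrocyclic ring opening of a cyclobutenone to a vinylketene.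

We work from one set of structures for this step: the saddle point and the minima on both sides are optimised at B3LYP-D3(BJ)/def2-SVP, in gas phase. Every other level we write up here is a single point on those structures. Three questions stand open. How high is the saddle point above the reactant end at each level? What does the energy between the two ends come to at each level? And set against the geometry's own level, which way does each barrier differ, and by how much?

Barriers are counted from the minimum at the reactant end of the path; unless something else is named they are given in electronic energy, in the gas phase, at B3LYP-D3(BJ)/def2-SVP. For the level of the geometry, the calculation has a barrier of 18.1 kcal/mol in electronic energy above the minimum at the reactant end of the path at B3LYP-D3(BJ)/def2-SVP in the gas phase. Next on the board stands a barrier of 16.2 kcal/mol in electronic energy above the minimum at the reactant end of the path at B3LYP-D3(BJ)/def2-TZVP//B3LYP-D3(BJ)/def2-SVP in the gas phase. Two further levels remain on our list. One of them brings a barrier of 22.3 kcal/mol in electronic energy above the minimum at the reactant end of the path at ωB97X-D/6-311+G(d,p)//B3LYP-D3(BJ)/def2-SVP in the gas phase. The other brings a barrier of 21.7 kcal/mol in electronic energy above the minimum at the reactant end of the path at ωB97X-D/def2-TZVP//B3LYP-D3(BJ)/def2-SVP in the gas phase.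

Now we turn to the two ends of the path, taking the levels in the same order. We begin with a reaction energy in electronic energy between the minima at the two ends of the path at B3LYP-D3(BJ)/def2-SVP in the gas phase that comes to -6.2 kcal/mol. Beneath it we write a reaction energy in electronic energy between the minima at the two ends of the path at B3LYP-D3(BJ)/def2-TZVP//B3LYP-D3(BJ)/def2-SVP in the gas phase that comes to -7.6 kcal/mol. Then we add a reaction energy in electronic energy between the minima at the two ends of the path at ωB97X-D/6-311+G(d,p)//B3LYP-D3(BJ)/def2-SVP in the gas phase that comes to -1.4 kcal/mol. The column closes with a reaction energy in electronic energy between the minima at the two ends of the path at ωB97X-D/def2-TZVP//B3LYP-D3(BJ)/def2-SVP in the gas phase that comes to -2.1 kcal/mol.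

That leaves the third question, and we go down the barriers once again, level by level. Set against B3LYP-D3(BJ)/def2-SVP, B3LYP-D3(BJ)/def2-TZVP//B3LYP-D3(BJ)/def2-SVP lowers the barrier, counted from the minimum at the reactant end of the path, by 1.9 kcal/mol, both in electronic energy in the gas phase. For the next level on our list, set against B3LYP-D3(BJ)/def2-SVP, ωB97X-D/6-311+G(d,p)//B3LYP-D3(BJ)/def2-SVP raises the barrier, counted from the minimum at the reactant end of the path, by 4.2 kcal/mol, both in electronic energy in the gas phase. And for the remaining level, set against B3LYP-D3(BJ)/def2-SVP, ωB97X-D/def2-TZVP//B3LYP-D3(BJ)/def2-SVP raises the barrier, counted from the minimum at the reactant end of the path, by 3.6 kcal/mol, both in electronic energy in the gas phase.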